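`Fc1ccccc1[C:8]#[N+:2][O-:3].C1CC1[C:1]#[CH:6]>>Fc1ccccc1-[c:8]1[n:2][o:3][cH:6][c:1]1C1CC1`

`Fc1ccccc1[C:8]#[N+:2][O-:3].COC[C:1]#[CH:6]>>COC[c:1]1[c:8](-c2ccccc2F)[n:2][o:3][cH:6]1`

Each of the two reactions drawn here, read from left to right, is a 1,3-dipolar cycloaddition of a nitrile oxide to an alkyne.

One swap separates the two drawings: the cyclopropyl member carries a cyclopropyl group where the methoxymethyl member carries a methoxymethyl group, and everything else is identical. That group sits directly on C1, the inner alkyne carbon, an atom that gains a new bond.

The nitrile oxide is the same molecule in both: an ortho-fluorophenyl ring bearing the chain C8-N2-O3. C8 is triple-bonded to N2, N2 has the positive formal charge and O3 the negative one. The fluorine sits on the ring carbon next to the one bonded to C8.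

The other partner is a terminal alkyne each time, with C1 triple-bonded to C6 and one hydrogen on C6. In the cyclopropyl member, C1 is bonded to a carbon of the cyclopropyl group. In the methoxymethyl member, C1 is bonded to a methylene carbon, then comes the ether oxygen, then a methyl group.

Same bond changes in both: two bonds form, C8-C1 and O3-C6, and no bond breaks. C8, N2, O3, C6 and C1 close into a five-membered ring, so C8-N2 and C1-C6 end as ring bonds.

Each product is a neutral isoxazole, with O3 bonded to N2, the fluorophenyl ring on C8, the hydrogen on C6 and the varied group on C1, the ring neighbour of C8.

Gaps of 1.0 kcal/mol or less are left uncalled; no structure is optimised anew for the other kind of energy: geometries and harmonic frequencies are those of B3LYP-D3(BJ)/def2-SVP; every barrier below is computed at B3LYP-D3(BJ)/def2-SVP in the gas phase; for either member a barrier is the height above the separated molecules; a free energy here means 298.15 K and an ideal gas at 1 atm for every molecule; at the saddle point the two molecules move as one: of two molecules' translation and rotation only one molecule's is left, and the free energy counts that loss where the electronic energy does not.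

In electronic energy one finds a barrier of 11.3 kcal/mol for the cyclopropyl member and of 8.3 kcal/mol for the methoxymethyl member: the methoxymethyl member has the lower barrier, by 3.0 kcal/mol.

The cyclopropyl member comes to a barrier of 24.5 kcal/mol in free energy, the methoxymethyl member to one of 22.1 kcal/mol: the two lie 2.4 kcal/mol apart, and the methoxymethyl member has the lower barrier.

The change from electronic energy to free energy moves the cyclopropyl member's barrier by +13.2 kcal/mol and the methoxymethyl member's by +13.8 kcal/mol; with its sign, as the methoxymethyl member's barrier less the cyclopropyl member's, the gap reads -3.0 kcal/mol and then -2.4 kcal/mol: a move of 0.6 kcal/mol.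

Taking the counted pairs of the class together, 182 pairs of 139 reactions, 12.2 kcal/mol is the median size of a barrier's move and 0.6 kcal/mol that of a gap's; eight of ten gaps move by 1.2 kcal/mol or less; the order that is called in electronic energy, in 99 pairs, stands in free energy in 81, is turned round in 1 and is too close to call in 17; this pair is one of those counted.

Turning to a further pair of the class, what the gap is in electronic energy serves as the estimate in free energy, and eight of ten stay within 1.2 kcal/mol of that; the barriers themselves move at least twice as far: 12.2 kcal/mol in the median against 0.6 kcal/mol; none of these numbers says how accurate the harmonic treatment is.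

This pair's own move of the gap, 0.6 kcal/mol, lies within the 1.2 kcal/mol that covers eight cases of ten; the pair's order holds: the methoxymethyl member has the lower barrier in electronic energy and in free energy.

How often such an estimate holds was counted on some computed cases of the class; for further cases it may hold less often.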